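Shown only the structures, the forecaster thought at once of the boron already bonded to the carbonyl oxygen. The step as drawn is `COC[C:7](C(OC)OC)=[O+:9][BH3-:3]>>COC[C@@H:7](C(OC)OC)[O:9][BH2:3]`. As drawn, from left to right, this step is a hydride shift from boron to carbon in the Lewis adduct of a borane and a carbonyl compound.

Read it as any scheme is read, atom by atom. On the left, B3 carries three hydrogens and a formal minus charge, and O9 carries a formal plus charge and a double bond to C7. C7 bears a methoxymethyl group and a dimethoxymethyl group, the latter a carbon holding two methoxy groups. On the right, the former H3 sits on C7, B3 keeps its two other hydrogens and its link to O9, both formal charges are gone, and C7 has become a stereocentre with four different groups on it. In the drawing, H3-C7 forms, B3-H3 breaks and C7-O9 drops to a single bond.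

The forecaster reasoned that coordination to boron should already have polarised the carbonyl strongly. It reasoned that the two oxygen-bearing groups on C7 should pull on that carbon inductively and make it a readier target for the hydride. The barrier should then come out lower than for a simple dialkyl ketone, and the forecaster fixed a single figure for it on that reckoning. The hydride should need no long journey and the electrons should need only modest reorganisation. The forecaster pictured the hydride roughly midway across at the saddle point. The B3-H3 bond should be stretched there, H3-C7 should still be long, and the forecaster named a length for each. The forecaster argued that a strongly exothermic step and an activated carbonyl should push the transition state toward the reactant side. The forecaster concluded that the shift should force bond development in both partial bonds and that the transition state should be central.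

Now to the calculation. The setting, unless another is named: electronic energy, B3LYP-D3(BJ)/def2-TZVP//B3LYP-D3(BJ)/def2-SVP, the gas phase, with a barrier measured from the minimum at the reactant end of the path.

How high is the climb from the boron complex? Keeping the structures of the saddle point and of the minima on both sides as B3LYP-D3(BJ)/def2-SVP gave them, the barrier in electronic energy above the minimum at the reactant end of the path in the gas phase is 14.7 kcal/mol at B3LYP-D3(BJ)/def2-SVP, 15.2 kcal/mol at B3LYP/6-31G(d), 12.7 kcal/mol at M06-2X/6-311+G(d,p), 14.4 kcal/mol at ωB97X-D/def2-SVP and 13.8 kcal/mol at B3LYP-D3(BJ)/def2-TZVP. The blind forecast of 11.0 kcal/mol for the barrier in electronic energy above the minimum at the reactant end of the path at B3LYP-D3(BJ)/def2-TZVP//B3LYP-D3(BJ)/def2-SVP in the gas phase was 2.8 kcal/mol too low. The step as a whole comes to a reaction energy of -36.5 kcal/mol in electronic energy between the minima at the two ends of the path at B3LYP-D3(BJ)/def2-TZVP//B3LYP-D3(BJ)/def2-SVP in the gas phase.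

Where is the hydrogen at the saddle point? Take the boron side to begin with. There the reactant has B3-H3 measuring 1.23 Å at the reactant end of the path, and the optimised saddle point has B3-H3 measuring 1.22 Å at the transition state. The forecast of 1.40 Å for B3-H3 was 0.18 Å too long. On the carbon side, the finished bond in the product has H3-C7 measuring 1.10 Å at the product end of the path, and the saddle point has H3-C7 measuring 2.22 Å at the transition state. The forecast of 1.45 Å for H3-C7 was 0.77 Å too short.

Distances tell one part of the story, and electrons tell another. For those, by bond order is meant the Wiberg bond order in the IAO basis, by charge the IAO charge, at B3LYP-D3(BJ)/def2-SVP. The charge on boron is the place to begin: the reactant carries -0.27 e on B3 at the reactant end of the path, and the saddle point carries -0.18 e on B3 at the transition state. The travelling hydrogen carries -0.04 e on H3 at the reactant end of the path in the reactant and -0.03 e on H3 at the transition state at the saddle point.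

What of the bonds themselves at that point? The two bonds to the travelling hydrogen show an H3-C7 bond order of 0.03 and a B3-H3 bond order of 0.93. The two bonds around the oxygen show a C7-O9 bond order of 1.58 and a B3-O9 bond order of 0.42.

How far along the path do the two bonds to hydrogen stand? H3-C7 stands at 1% of its change in bond order, and B3-H3 stands at 3% of its change in bond order. The two forming and breaking bonds have made 2% of their change in bond order on average. B3-H3 and H3-C7 are about equally far along at the transition state. The blind forecast that the transition state would be central does not hold: the saddle point is early.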